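`O=C[C:9]1=[CH:7][CH2:6][S:5][CH:8]=[CH:1]1`

Which of S5-C6, S5-C8, C6-C7, C9-C1, C7-C9 and C1-C8 have to be broken or made in `O=C[C:9]1=[CH:7][CH2:6][S:5][CH:8]=[CH:1]1>>O=C/[C:9]([CH:7]=[CH2:6])=[CH:1]/[CH:8]=[S:5]`?

As drawn, from left to right, this step is a six-electron ring opening of a 2H-thiopyran, in which the bond from sulfur to the saturated ring carbon breaks, to an open-chain thiocarbonyl compound with a cis middle double bond.

What stands on the left? A six-membered ring of C9, C7, C6, S5, C8 and C1, with sulfur as its one atom other than carbon. Double bonds join C9 to C7 and C8 to C1. C6 is a methylene carbon, and C7, C8 and C1 each carry one hydrogen. A formyl group sits on C9.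

What stands on the right? An open chain that runs C6, C7, C9, C1, C8, S5, with a methylene end at C6 and sulfur at the other end.

What changes between them? S5-C6 breaks, and no bond forms between atoms that were unbonded. S5-C8, C6-C7 and C9-C1 each rise to a double bond. C7-C9 and C1-C8 each drop to a single bond.

The comparison is of electronic energies in the gas phase; reaction energies are differences between the reactant and the product, each at its lowest located minimum; only the level of the energy changes: the geometries are those of B3LYP-D3(BJ)/def2-SVP.

At B3LYP/def2-SVP this step's reaction energy is 15.3 kcal/mol; at B3LYP-D3(BJ)/def2-SVP it is 17.1 kcal/mol, a shift of +1.8 kcal/mol.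

Among the 290 steps counted for this class, shifts run from +1.4 kcal/mol to +4.0 kcal/mol in eight cases of ten, with a median of +2.7 kcal/mol; this step is among those counted and lies inside that span.

For a further step in this class, add 2.7 kcal/mol to the value at B3LYP/def2-SVP, and the result estimates its reaction energy at B3LYP-D3(BJ)/def2-SVP, give or take 1.3 kcal/mol, as far as that span reaches from the median; it is the shift's spread that the margin measures: how near either level comes to the true value is another matter.

Worked on this step, 15.3 kcal/mol plus 2.7 kcal/mol makes 18.0 kcal/mol; the calculation at B3LYP-D3(BJ)/def2-SVP has 17.1 kcal/mol, 0.9 kcal/mol away, inside the margin.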